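In `CCC(CC)[S@@H+:3][Si-:6](C)C>>CCC(CC)[S:3][SiH:6](C)C`, which bonds have to be made and broken, and what stands on each side of the arrow?

As drawn, from left to right, this step is a shift of a hydrogen from sulfur to silicon in the Lewis adduct of a silylene with a single thiol molecule, the second half of the insertion into the S-H bond, computed in the gas phase.

The bond to be made is Si6-H3, and the bond to be broken is S3-H3. On the left stands the adduct, in which S3 holds three partners: H3, Si6 and an alkyl group whose attached carbon bears two ethyl groups and a hydrogen. S3 carries a formal positive charge there. Si6 holds three partners as well, S3 and two methyl groups, and carries a formal negative charge. On the right stands a neutral silyl sulfide, with no formal charge on any atom. In it S3 holds two partners, the alkyl group and Si6. Si6 holds four: S3, the two methyl groups and the former H3, which has passed from S3.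

Each reaction energy is taken between the reactant and the product, each at its lowest located minimum; the geometries come from B3LYP-D3(BJ)/def2-SVP and stay the same at both levels; the comparison is of electronic energies in the gas phase. At B3LYP-D3(BJ)/def2-SVP this step's reaction energy is -53.2 kcal/mol; at ωB97M-V/def2-TZVP it is -55.1 kcal/mol; that is a shift of -1.9 kcal/mol. In this class, with 141 steps counted, shifts run from -2.5 kcal/mol to -0.9 kcal/mol in eight cases of ten, with a median of -1.7 kcal/mol; this step, one of those counted, lies inside that span. For a further step of this class, the reaction energy at ωB97M-V/def2-TZVP is estimated as the one at B3LYP-D3(BJ)/def2-SVP less 1.7 kcal/mol, allowing 0.8 kcal/mol, that span's farthest reach from its median; what the margin covers is the shift's spread among the counted steps, not the error of either level. This step by the rule: -53.2 kcal/mol less 1.7 kcal/mol comes to -54.9 kcal/mol; the value computed at ωB97M-V/def2-TZVP is -55.1 kcal/mol; the two values lie 0.2 kcal/mol apart, inside the margin; without the median shift the two values lie 1.9 kcal/mol apart.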